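On the alkene `[CH2:9]=[C:6](C)[N+](=O)[O-]`, the carbon C6 carries a methyl group and a nitro group and has no hydrogen, while its double-bond partner C9 is a methylene end with two hydrogens. On the azide `CC[N:7]=[N+:1]=[N-:8]`, an ethyl group sits on N7, and a chain of three nitrogens runs from N7 through N1 to the terminal N8. N1 and N8 carry no substituent; as drawn, N1 bears a formal positive charge and N8 a formal negative charge. The nitro group has its own pair of formal charges, on its nitrogen and on one of its oxygens. With labels, the two molecules read `CC[N:7]=[N+:1]=[N-:8]` and `C[C:6]([N+](=O)[O-])=[CH2:9]`, and the whole reaction reads `CC[N:7]=[N+:1]=[N-:8].C[C:6]([N+](=O)[O-])=[CH2:9]>>CC[N:7]1[N:1]=[N:8][C@@:6](C)([N+](=O)[O-])[CH2:9]1`.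

The two ends of the azide chain meet the two ends of the alkene double bond: N7-C9 forms and N8-C6 forms, so two new bonds link the molecules. In the same step, N7-N1 drops to a single bond and C9-C6 drops to a single bond. Between N1 and N8, the drawing has a double bond on both sides of the arrow. The reacting atoms form a ring of five atoms at the transition state.

The product `CCN1C[C@](C)([N+](=O)[O-])N=N1`, labelled `CC[N:7]1[N:1]=[N:8][C@@:6](C)([N+](=O)[O-])[CH2:9]1`, contains a ring of three nitrogens and two carbons, in the order N7, N1, N8, C6, C9. The ethyl group stays on N7, which is now bonded to N1 and C9. C9 remains a methylene group with two hydrogens and stands between N7 and C6. C6 now has four different neighbours: N8, C9, the methyl group and the nitro group. The product is drawn with one configuration at this centre.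

As drawn, this reaction is a 1,3-dipolar cycloaddition of an azide to an alkene; a card of that class is counted over 46 such reactions that we have computed ourselves, each with a path that joins its two ends; all of them are computed here along the path that bonds the substituted carbon of the alkene to the terminal nitrogen of the azide, and pair an azide with a 1,1-disubstituted alkene. A barrier counts from the separated molecules; all energies are electronic, at ωB97M-V/def2-TZVP//B3LYP-D3(BJ)/def2-SVP in the gas phase. The card's barriers have a median of 19.2 kcal/mol; eight of ten lie between 15.7 kcal/mol and 22.0 kcal/mol. As an estimate for a member left out, the median of the others has a mean absolute error of 2.5 kcal/mol; for 33% of the members it lies within two kcal/mol. This reaction's own estimate, made without it, is 19.2 kcal/mol. Calculated, the barrier is 14.5 kcal/mol. Against the card's middle eight tenths this barrier lies under the span's lower end. The estimate missed by 4.7 kcal/mol, too high; that is larger than the card's mean error of 2.5 kcal/mol. At the saddle point, N7-C9: between 2.02 Å and 2.18 Å in eight of ten of the card's reactions, 2.14 Å by the card's estimate, 2.02 Å in the calculation; N8-C6: between 2.14 Å and 2.28 Å in eight of ten of the card's reactions, 2.18 Å by the card's estimate, 2.27 Å in the calculation. The saddle point is early, judged by how far the bond changes have come.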